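This case starts from two molecules, and the structures as drawn are the place to begin. The first, `C[c:8]1[n:1][n:4][cH:5][n:7][n:6]1`, is a six-membered ring of four nitrogen atoms and two carbon atoms. The two carbons are not neighbours: two adjacent nitrogens stand between them on each side. C8 carries a methyl group and has N1 and N6 as its ring neighbours. C5 carries a hydrogen and has N4 and N7 as its ring neighbours. The second molecule, `[CH2:11]=[C:10](C)C=O`, has one carbon-carbon double bond, C10-C11. C10 carries a methyl group and an aldehyde group, and C11 is a methylene end with two hydrogens. With the atoms labelled, the step as drawn is `C[c:8]1[n:1][n:4][cH:5][n:7][n:6]1.C[C:10](C=O)=[CH2:11]>>C[C@:8]12[N:1]=[N:4][C@H:5]([N:7]=[N:6]1)[CH2:11][C@:10]2(C)C=O`.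

As drawn, from left to right, this step is a Diels-Alder reaction of an azine with an alkene.

Two bonds form, C8-C10 and C5-C11. In the product, `C[C@:10]1(C=O)[CH2:11][C@H:5]2[N:7]=[N:6][C@:8]1(C)[N:1]=[N:4]2`, C5 and C8 are joined by three bridges of two atoms each: N1-N4, N6-N7 and C10-C11. C10-C11 drops to a single bond. N1-N4 rises to a double bond, and so does N6-N7. The ring bonds C8-N6, N7-C5, C8-N1 and N4-C5 drop to single bonds. C8 then has four bonds to carbon or nitrogen, and so has C10. C5 keeps its hydrogen, C11 keeps its two hydrogens, and the two methyl groups and the aldehyde group stay on their carbons.

What would one expect from these structures alone? The forecaster pictured the ring as a strongly electron-poor diene that would want an electron-rich partner. It reasoned that the aldehyde group on C10 would work against that demand, and that the barrier should stand above that of an electron-rich alkene. The forecaster judged that the unsubstituted carbon C5 would be the more electrophilic ring position. It mistook the methylene end C11 for the alkene's donor end, though the aldehyde group makes C11 the electrophilic one. On that basis the forecaster thought the pairing of C8 with C10 would be the electronically weaker contact, so C5-C11 should form ahead of C8-C10. The second bond was expected to catch up past the saddle point with no intermediate between, and the whole change would then run in one stage. The forecaster reasoned that the new bonds would be partly developed at the saddle point, and that the transition state would sit in the central region of the path.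

The calculation can now be set beside this. For the energies that come, barriers are counted from the complex of the two partners; unless something else is named they are given in electronic energy, in the gas phase, at B3LYP-D3(BJ)/def2-SVP. For the bonds, the bond orders are of Wiberg's kind, in the IAO basis and the charges are IAO charges.

The first question is where along the path the highest point lies. The transition state comes at 47% of the stretch of the path in which the bonds change. What is there to look at in the molecule at that point? The two carbon-carbon contacts that become new bonds are the place to start: at 47% of the stretch of the path in which the bonds change the electronic energy at B3LYP-D3(BJ)/def2-SVP in the gas phase is 18.3 kcal/mol above the complex of the two partners, with C8-C10 at 2.39 Å (bond order 0.25), C5-C11 at 1.95 Å (0.48). That saddle point gives the step a barrier in electronic energy above the complex of the two partners at B3LYP-D3(BJ)/def2-SVP in the gas phase that comes to 18.3 kcal/mol. Beside it stands a barrier in electronic energy above the complex of the two partners at ωB97M-V/def2-TZVP//B3LYP-D3(BJ)/def2-SVP in the gas phase that comes to 20.7 kcal/mol. On the height of the climb, the blind forecast of 25.0 kcal/mol for the barrier in electronic energy above the complex of the two partners at B3LYP-D3(BJ)/def2-SVP in the gas phase lies 6.7 kcal/mol over the calculated value.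

How do the two new bonds share the change between them? At the transition state, C8-C10 is less advanced than C5-C11. C5-C11 reaches half of its change at 47% of the stretch of the path in which the bonds change, and C8-C10 reaches half of its change at 66% of that stretch. Regarding the sequence, the blind forecast that C5-C11 would change before C8-C10 along the path holds: along the path C8-C10 lags behind C5-C11. Do the bonds change in a single run along the path? The forecast that the path would run in one stage holds: along the path the bonds change in one stage. And what of the place of the saddle point within the change of the bonds? The forecast that the transition state would be central does not hold: judged by how far the bond changes have come, the transition state is early.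

Then the same two contacts come up once more: at 97% of the stretch of the path in which the bonds change the electronic energy at B3LYP-D3(BJ)/def2-SVP in the gas phase is 1.7 kcal/mol below the complex of the two partners, with C8-C10 at 1.77 Å (bond order 0.79), C5-C11 at 1.56 Å (0.93). The point at 97% of that stretch is not the path's end: its energy stands 5.3 kcal/mol above the minimum at the product end of the path. The calculation gives a reaction energy of -7.0 kcal/mol in electronic energy between the minima at the two ends of the path at B3LYP-D3(BJ)/def2-SVP in the gas phase. For steps of this kind the more reliable ωB97M-V/def2-TZVP puts the reaction energy about 6 kcal/mol lower than B3LYP-D3(BJ)/def2-SVP does, which would make it about -13 kcal/mol for this step.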